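`C1CCC([C:9]([CH:6]=[C:3]=[O:5])=[O:2])C1.C[C:1]#[CH:4]>>C[c:1]1[c:3](=[O:5])[cH:6][c:9](C2CCCC2)[o:2][cH:4]1`

`Clc1ccc([C:9]([CH:6]=[C:3]=[O:5])=[O:2])cc1.C[C:1]#[CH:4]>>C[c:1]1[c:3](=[O:5])[cH:6][c:9](-c2ccc(Cl)cc2)[o:2][cH:4]1`

The two reactions drawn here belong to one class: read from left to right, each is a [4+2] cycloaddition of an alpha-oxoketene with an alkyne to a 4H-pyran-4-one.

Same in both: the alkyne partner is propyne, with the methyl group on C1 and a hydrogen on C4. The other partner carries a ketene end, C6 double-bonded to C3 and C3 double-bonded to O5, attached to the ketone carbon C9, which is double-bonded to O2. C6 has one hydrogen. The four-atom stretch O2, C9, C6, C3 is the part that takes up the alkyne. Two bonds form in each reaction: O2-C4 and C3-C1. No bond breaks as drawn. Bookkeeping for both members: O2-C9 drops to a single bond, C6-C3 drops to a single bond, C9-C6 rises to a double bond, and C4-C1 goes from triple to double.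

The one change is the group on C9. In the cyclopentyl member it is a saturated five-membered carbon ring, joined through one ring carbon. In the 4-chlorophenyl member it is a benzene ring, joined through one ring carbon, with chlorine on the ring carbon opposite. Placement, for my notes: C9 takes no new bond, and its neighbour O2 does.

Each product has a six-membered ring with one ring oxygen and a ring ketone. The ring runs O2, C4, C1, C3, C6, C9; O5 stays on C3 as the ketone oxygen, the methyl group stays on C1, and the varied group stays on C9.

For either member a barrier is the height above the separated molecules; all barriers here come from one level, B3LYP-D3(BJ)/def2-SVP, in the gas phase; one set of geometries, from B3LYP-D3(BJ)/def2-SVP, serves both kinds of energy, and the harmonic frequencies come from there too; no lower barrier is named where the two lie within 1.0 kcal/mol; the free energies are for 298.15 K, each molecule taken as an ideal gas at 1 atm; at the saddle point the two molecules move as one: of two molecules' translation and rotation only one molecule's is left, and the free energy counts that loss where the electronic energy does not.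

The cyclopentyl member's barrier stands at 18.1 kcal/mol and the 4-chlorophenyl member's at 16.3 kcal/mol in electronic energy; between the two lies a gap of 1.8 kcal/mol, the 4-chlorophenyl member being the lower.

In free energy the barrier is 30.5 kcal/mol for the cyclopentyl member and 29.2 kcal/mol for the 4-chlorophenyl member; between the two lies a gap of 1.3 kcal/mol, the 4-chlorophenyl member being the lower.

Between electronic energy and free energy the two barriers move by +12.4 kcal/mol (the cyclopentyl member) and +12.9 kcal/mol (the 4-chlorophenyl member); the gap between the two, counted as the 4-chlorophenyl member's barrier less the cyclopentyl member's, changes from -1.8 kcal/mol to -1.3 kcal/mol, by 0.5 kcal/mol.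

Across 301 counted pairs of 218 reactions in this class, a barrier's move has a median size of 12.7 kcal/mol, a gap's move one of 0.5 kcal/mol, and eight of ten gaps move by no more than 0.8 kcal/mol; 196 of the pairs have a gap that is called in electronic energy: in free energy the order is kept in 170 of these, turned round in none and too close to call in 26; this pair is among those counted.

When a further pair of the class is taken up, carry the gap over from electronic energy to free energy unchanged and allow 0.8 kcal/mol, which covers eight cases of ten; a barrier by itself moves by 12.7 kcal/mol in the median, at least twice as far as a gap (0.5 kcal/mol); none of these numbers says how accurate the harmonic treatment is.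

For this pair the gap's move is 0.5 kcal/mol: within the 0.8 kcal/mol that covers eight cases of ten; the 4-chlorophenyl member has the lower barrier in electronic energy and in free energy alike: the order holds.

How often such an estimate holds was counted on some computed cases of the class; for further cases it may hold less often.

Outside that comparison, on the same geometries, the more reliable ωB97M-V/def2-TZVP gives electronic barriers of 25.8 kcal/mol for the cyclopentyl member and 24.5 kcal/mol for the 4-chlorophenyl member.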